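The question: how high is the barrier of the exchange `[H]/N=[C:5](/N)[CH:6]=O.C[CH2:8]C>>C[CH:8](C)[CH:6]=O.[H]/N=[CH:5]/N`, and what does its transition state look like?

On seeing the structures the forecaster reasoned that this would be a four-centre exchange in which two sigma bonds would break and two would form in one motion. It reasoned that no lone pair or pi system would be placed to assist either transfer. The forecaster argued that the nitrogens on C5 could not help a hydrogen arriving there, and that the oxygen on C6 would be on the wrong side to help C8. The forecaster judged that the new bonds would have to form through a poorly overlapping arrangement while the old ones were already largely broken. It thought that the two methyl groups on C8 would give some help. It concluded that the step would remain a homolytic-like double transfer inside a four-membered ring, and it put a figure on the barrier from that picture, counted from the weakly bound complex. The forecaster expected C8-C6 to be only partly made at the transition state, and it expected the hydrogen transfer from C8 to C5 to be partly complete. It argued that stretched old bonds and partly formed new ones would put the saddle point midway along the path, and that closed-shell molecules of comparable stability at both ends would point the same way.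

Now the answer. Partner A is `C[CH2:8]C`, which bears H8 and C8, and partner B is `[H]/N=[C:5](/N)[CH:6]=O`, which bears C5 and C6. The bonds C8-H8 and C5-C6 break, H8-C5 and C8-C6 form, and the reacting atoms make a ring of four atoms. The calculation finds a single imaginary frequency of 1412i cm-1, and the path has a single stage.

Next, the height of the climb. Barriers are counted from the complex of the two partners; unless something else is named they are given in electronic energy, in the gas phase, at ωB97M-V/def2-TZVP//B3LYP-D3(BJ)/def2-SVP. The barrier in electronic energy above the complex of the two partners in the gas phase, always with the saddle point and the minima on both sides as optimised at B3LYP-D3(BJ)/def2-SVP, comes to 79.4 kcal/mol at B3LYP-D3(BJ)/def2-SVP, 79.5 kcal/mol at M06-2X/def2-TZVP and 81.5 kcal/mol at ωB97M-V/def2-TZVP. The blind forecast of 88.0 kcal/mol for the barrier in electronic energy above the complex of the two partners at ωB97M-V/def2-TZVP//B3LYP-D3(BJ)/def2-SVP in the gas phase was 6.5 kcal/mol too high.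

Distortion comes next, and the electronic distortion energy of partner B at B3LYP-D3(BJ)/def2-SVP in the gas phase, 43.4 kcal/mol, is larger than that of partner A, 40.8 kcal/mol. The distorted partners then meet with an electronic interaction energy of -9.7 kcal/mol between the two distorted partners at the transition state at B3LYP-D3(BJ)/def2-SVP in the gas phase. The bond orders are of Wiberg's kind, in the IAO basis and the charges are IAO charges, at B3LYP-D3(BJ)/def2-SVP. Charge passes between the partners as well. Partner A has given up 0.29 e of charge at the transition state, and partner B has taken up 0.29 e of charge at the transition state. On the orbital side, the gap from the HOMO of partner B to the LUMO of partner A at B3LYP-D3(BJ)/def2-SVP, 8.4 eV, is larger than the gap from the HOMO of partner A to the LUMO of partner B at B3LYP-D3(BJ)/def2-SVP, 6.8 eV.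

Now the geometry. For the new carbon-carbon bond the calculation sets C8-C6 at 1.51 Å at the product end of the path beside C8-C6 at 1.91 Å at the transition state. The forecast of 2.15 Å for C8-C6 was 0.24 Å too long. The new bond to hydrogen pairs H8-C5 at 1.11 Å at the product end of the path with H8-C5 at 1.50 Å at the transition state. The forecast of 1.45 Å for H8-C5 was 0.05 Å too short, which counts as a hit. One breaking bond pairs C8-H8 at 1.11 Å at the reactant end of the path with C8-H8 at 1.49 Å at the transition state. The other breaking bond pairs C5-C6 at 1.51 Å at the reactant end of the path with C5-C6 at 1.92 Å at the transition state. As for the motion itself, of the stretching of the four forming and breaking bonds in the imaginary mode, C8-H8 makes up 49%, and of the stretching of the four forming and breaking bonds in the imaginary mode, H8-C5 makes up 48%.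

The last question is how far each bond has come. C8-H8 stands at 78% of its change in bond order at the transition state, and C5-C6 stands at 56% of its change in bond order. C8-C6 stands at 49% of its change in bond order, while H8-C5 stands at 24% of its change in bond order. On average the four forming and breaking bonds stand at 52% of their change in bond order. The blind forecast that the transition state would be central holds: the saddle point is central.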